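How early or late does the saddle point of this step lie on its path, and does the step go with its class?

Good question, and we will take it slowly. Let us begin at the reactant end of the path, before any bond has started to change, and look at the reaction as drawn: `Br[C:7]([CH:2]=[C:6]=[O:9])=[O:5].C[C:8]#[C:1]C>>C[c:8]1[o:5][c:7](Br)[cH:2][c:6](=[O:9])[c:1]1C`.

At that end of the path there are two separate molecules. The alpha-oxoketene `[O:9]=[C:6]=[CH:2][C:7](=[O:5])Br` is an open chain of three carbons. Its middle atom, C2, carries the one hydrogen of the chain. At one end of the chain stands C6, the ketene carbon, doubly bonded to C2 and to O9. At the other end stands C7, a carbonyl carbon, doubly bonded to O5 and bearing the bromine. The alkyne `C[C:8]#[C:1]C` has a triple bond between C8 and C1, and each of these two carbons carries one methyl group. The product `Cc1oc(Br)cc(=O)c1C` is a six-membered ring of five carbons and one oxygen. The step drawn here, read from left to right, is a [4+2] cycloaddition of an alpha-oxoketene with an alkyne to a 4H-pyran-4-one.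

Now walk through the atoms one at a time. The chain supplies a stretch of four ring atoms: O5, C7, C2 and C6. The alkyne supplies the other two: C8 and C1. Two bonds form. O5-C8 joins the carbonyl oxygen to one alkyne carbon, and C6-C1 joins the ketene carbon to the other alkyne carbon. With these two new bonds the ring closes.

Inside the ring, the drawn bonds change as well. O5-C7 drops to a single bond. C7-C2 rises to a double bond. C2-C6 drops to a single bond. The triple bond C8-C1 drops to a double bond. As drawn, C6 keeps its double bond to O9, so O9 ends up as the ring's carbonyl oxygen.

Last, look at what the reacting atoms bear. O5 carries no group of its own and ends up between C7 and C8. C7 keeps its bromine, and C2 keeps its hydrogen. C8 has its methyl group and stands next to O5 in the ring. C1 has its methyl group and stands next to C6. The two methyl groups therefore sit on neighbouring ring carbons.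

How far a bond has come means the share that it has made of its change in Wiberg bond order between the path's two ends; energies are electronic, at B3LYP-D3(BJ)/def2-SVP, in the gas phase, counted from the complex of the two partners. 18.3 kcal/mol is the barrier, -43.6 kcal/mol the reaction energy. At the saddle point O5-C8 measures 2.45 Å (bond order 0.08) and C6-C1 measures 1.76 Å (bond order 0.59). At the saddle point the two forming bonds have come 32% of their way on the mean; its class, 244 steps computed alike, has a median of 24%, with eight of ten from 15% to 27%: this step lies over the upper end of that span. Of these steps the half with a reaction energy of -58.4 kcal/mol or under has its saddle points at a median of 23%, the other half at 25%: in this class the bonds have come less far at the saddle points of the more downhill steps; this step is of the less downhill half. Three classes, computed alike and ordered by their median reaction energies, each with that median and, behind it, the median of how far the bonds have come at its saddle points: this step's own class, 244 steps: -58.4 kcal/mol, 24%; 39 steps of the kind a 1,4-shift of a hydrogen from the syn alkyl group of a carbonyl oxide to its end oxygen: -17.0 kcal/mol, 43%; 58 steps of the kind a 1,3-dipolar cycloaddition of a diazo compound to a carbonyl group: -9.7 kcal/mol, 43%. In 0 of every 100 steps of this step's class the bond that stands in O5-C8's place is further along at the saddle point than the one in C6-C1's, in 67 the other way round; in 33 the two are level or no call can be made; in this step C6-C1 is the further along. In this step's class the bonds have come within 9 points of the class's median in eight of ten or more of the steps: so much to allow for on a next step of the class; less far the more downhill that next step is.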